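Which bonds between the labelled atoms of `C[C@H]1[C@H](C=O)[C@@H:8]2[CH:9]=[N:5][C@@:1]1(C)[N:4]=[N:6]2>>C[C@H]1[C@H](C=O)[CH:8]=[CH:9][N:5]=[C:1]1C.[N:6]#[N:4]` have to break, and which change their order? The step drawn here, read from left to right, is a retro-Diels-Alder loss of dinitrogen from the bicyclic adduct of an azine and an alkene.

Two bonds have to break, C1-N4 and N6-C8, and no bond appears between atoms that are unconnected in the reactant; every other change is a change of order between atoms already joined. The reactant `C[C@H]1[C@H](C=O)[C@@H:8]2[CH:9]=[N:5][C@@:1]1(C)[N:4]=[N:6]2` has two bridgehead atoms, C1 and C8, linked by three bridges of two atoms each, and any two of these bridges make up a six-membered ring. One bridge is the nitrogen pair N4 and N6, joined by a double bond, with N4 on C1 and N6 on C8; neither nitrogen bears a hydrogen or any further group. Another bridge is C9 and N5, also joined by a double bond, with C9 on C8 and N5 on C1; C9 bears one hydrogen and N5 bears none. The remaining bridge consists of two unlabelled saturated carbons, each with one hydrogen: the carbon on C1 bears a methyl group, and the carbon on C8 bears a formyl group. C1 has no hydrogen and bears a methyl group of its own, whereas C8 bears one hydrogen.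

The two nitrogens leave as dinitrogen `[N:6]#[N:4]`, in which N4-N6 is a triple bond. C1-N5 rises to a double bond, C9-N5 drops to a single bond, and C8-C9 rises to a double bond. The other product, `C[C:1]1=[N:5][CH:9]=[CH:8][C@@H](C=O)[C@@H]1C`, is a single six-membered ring made of C1, N5, C9, C8 and the two unlabelled carbons. New in it are the two double bonds, linked through N5 and C9; C1 now has three neighbours and its methyl group as one of them, and C8 and C9 each bear one hydrogen.

B3LYP-D3(BJ)/def2-SVP for energies, geometries and harmonic frequencies alike, an ideal gas at 298.15 K and 1 atm; in this class one molecule passes through the saddle point, and barriers count from the reactant at its lowest located minimum. A Gibbs free energy of activation adds to the electronic barrier the changes in zero-point energy, thermal enthalpy and, times minus the temperature, entropy. The barrier goes from 6.7 kcal/mol in electronic energy to 4.6 kcal/mol in free energy: by -2.1 kcal/mol. By itself the entropy term is -0.5 kcal/mol: on one molecule's way to the saddle point, translation and nearly all rotation stay as they were. In the 214 reactions counted for this class the median correction is -2.2 kcal/mol, four in five from -2.4 kcal/mol to -1.9 kcal/mol; here it lies inside that range. What to try on a further reaction of the class: take off 2.2 kcal/mol, allow a margin of 0.3 kcal/mol; at least four cases in five stayed inside that. What the median correction gives here, 4.5 kcal/mol, misses the computed 4.6 kcal/mol by 0.1 kcal/mol: inside the margin.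

How often such an estimate holds was counted on some computed cases of the class; for further cases it may hold less often.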